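Student: If a paper quotes a barrier for this hydrogen shift, how does the number depend on the level it was obtained at?

Tutor: Let us begin with the molecule itself, `Clc1ccccc1[CH2:3]/[CH:6]=[CH:2]\[CH:4]=[CH2:8]`. C3 is a methylene carbon, bonded on one side to the chlorophenyl ring, whose chlorine sits next to the point of attachment, and on the other side to C6. From C6 a chain of four carbons runs outward: C6 and C2 share a double bond, C2 and C4 a single bond, and C4 and C8 a double bond, with C8 as the open methylene end. The product is `Clc1ccccc1/[CH:3]=[CH:6]/[CH:2]=[CH:4]\[CH3:8]`. Reading one structure against the other, H3-C3 breaks and H3-C8 forms, so the hydrogen passes from one end of the five-carbon chain to the other end. Along the chain, C3-C6 rises to a double bond and C6-C2 drops to a single bond. Then C2-C4 rises to a double bond and C4-C8 drops to a single bond. The new diene now starts at the carbon that carries the ring, and C8 has become a methyl group.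

How high is the saddle point of this step, and by what amount does the answer differ between levels? A convention comes before any energy: the level is B3LYP-D3(BJ)/def2-SVP in the gas phase and the energies are given in electronic energy, unless something else is named; a barrier is counted from the reactant at its lowest located minimum. The saddle point and both minima were optimised once, and every other level is a single point on those structures.

Take the shifts one level at a time, keeping the basis set and exchanging the method to begin with: in electronic energy in the gas phase, the change from B3LYP-D3(BJ)/def2-SVP to PBE0-D3(BJ)/def2-SVP//B3LYP-D3(BJ)/def2-SVP lowers the barrier, counted from the reactant at its lowest located minimum, by 2.1 kcal/mol. Next, with the original method and the triple-zeta basis set, in electronic energy in the gas phase, the change from B3LYP-D3(BJ)/def2-SVP to B3LYP-D3(BJ)/def2-TZVP//B3LYP-D3(BJ)/def2-SVP raises the barrier, counted from the reactant at its lowest located minimum, by 1.4 kcal/mol. For the third level, in electronic energy in the gas phase, the change from B3LYP-D3(BJ)/def2-SVP to M06-2X/def2-TZVP//B3LYP-D3(BJ)/def2-SVP raises the barrier, counted from the reactant at its lowest located minimum, by 4.1 kcal/mol. For the fourth, in electronic energy in the gas phase, the change from B3LYP-D3(BJ)/def2-SVP to ωB97X-D/def2-TZVP//B3LYP-D3(BJ)/def2-SVP raises the barrier, counted from the reactant at its lowest located minimum, by 3.6 kcal/mol.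

Now the barriers themselves: on the geometries optimised at B3LYP-D3(BJ)/def2-SVP, the saddle point's and those of the minima on both sides, the barrier in electronic energy above the reactant at its lowest located minimum in the gas phase comes to 31.5 kcal/mol at B3LYP-D3(BJ)/def2-SVP, 33.0 kcal/mol at B3LYP-D3(BJ)/def2-TZVP, 35.6 kcal/mol at M06-2X/def2-TZVP, 29.4 kcal/mol at PBE0-D3(BJ)/def2-SVP and 35.1 kcal/mol at ωB97X-D/def2-TZVP.

What does the step release or cost? At the level of the geometries the calculation yields a reaction energy of -6.1 kcal/mol in electronic energy between the separate, relaxed molecules of the two sides at B3LYP-D3(BJ)/def2-SVP in the gas phase. The single points then bring a reaction energy of -6.3 kcal/mol in electronic energy between the separate, relaxed molecules of the two sides at PBE0-D3(BJ)/def2-SVP//B3LYP-D3(BJ)/def2-SVP in the gas phase. After it stands a reaction energy of -5.7 kcal/mol in electronic energy between the separate, relaxed molecules of the two sides at B3LYP-D3(BJ)/def2-TZVP//B3LYP-D3(BJ)/def2-SVP in the gas phase. The two remaining levels come to a reaction energy of -4.2 kcal/mol in electronic energy between the separate, relaxed molecules of the two sides at M06-2X/def2-TZVP//B3LYP-D3(BJ)/def2-SVP in the gas phase and a reaction energy of -4.4 kcal/mol in electronic energy between the separate, relaxed molecules of the two sides at ωB97X-D/def2-TZVP//B3LYP-D3(BJ)/def2-SVP in the gas phase.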